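Student: Can you walk me through this step, from the two molecules to the ring?

Tutor: Start with the reaction itself, labels and all, `CC(=O)[C:3]#[N+:2][S-:7].CN(C)C(=O)[C:1]#[N:8]>>CC(=O)[c:3]1[n:2][s:7][c:1](C(=O)N(C)C)[n:8]1`, and name the two bonds that have to be made: C3-N8 and S7-C1. No bond has to break outright as drawn. The labels stay with their atoms from left to right, so each one can be followed along the whole path.

The left-hand partner, `CC(=O)[C:3]#[N+:2][S-:7]`, holds the chain C3, N2, S7. C3 carries the acetyl group and is triple-bonded to N2, N2 bears the positive formal charge, and S7 bears the negative one. The right-hand partner, `CN(C)C(=O)[C:1]#[N:8]`, has C1 triple-bonded to N8, and C1 carries the dimethylamide group. So the two ends of the chain each need one atom of that triple bond: C3 goes to N8, and S7 goes to C1.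

On the right of the arrow, `CC(=O)[c:3]1[n:2][s:7][c:1](C(=O)N(C)C)[n:8]1` holds a five-membered ring. Going round it, the atoms are C3, N2, S7, C1 and N8, and N8 closes back to C3. The acetyl group stays on C3 and the dimethylamide group stays on C1. C3-N2 and N8-C1, drawn as triple bonds on the left, stand as ring bonds on the right.

The step drawn here, read from left to right, is a 1,3-dipolar cycloaddition of a nitrile sulfide to a nitrile.

Now two conventions for the walk. Energies come with this one: barriers are counted from the complex of the two partners; unless something else is named they are given in electronic energy, in the gas phase, at B3LYP-D3(BJ)/def2-SVP. And for the bonds, by bond order is meant the Wiberg bond order in the IAO basis, by charge the IAO charge.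

Take the pairs C3 with N8 and S7 with C1. 24% into the stretch of the path in which the bonds change, the electronic energy at B3LYP-D3(BJ)/def2-SVP in the gas phase stands at 10.8 kcal/mol above the complex of the two partners; C3-N8 is 2.49 Å long (bond order 0.10), S7-C1 is 2.60 Å long (0.19).

Where does the transition state lie? The transition state lies at 39% of the stretch of the path in which the bonds change.

How high does it stand? The saddle point carries a barrier of 11.6 kcal/mol in electronic energy above the complex of the two partners at B3LYP-D3(BJ)/def2-SVP in the gas phase. Beside it stands a barrier of 12.9 kcal/mol in electronic energy above the complex of the two partners at ωB97M-V/def2-TZVP//B3LYP-D3(BJ)/def2-SVP in the gas phase.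

And how far have the bonds come there? Judged by how far the bond changes have come at the transition state, 20% on average (under 40% early, over 60% late), the transition state is early; the per cent of the stretch says where it lies on the way, which is another measure. Along the path the bonds change in one stage.

Now look once more at C3 with N8 and at S7 with C1. 98% into the stretch of the path in which the bonds change, the electronic energy at B3LYP-D3(BJ)/def2-SVP in the gas phase stands at 33.7 kcal/mol below the complex of the two partners; C3-N8 is 1.44 Å long (bond order 1.17), S7-C1 is 1.84 Å long (1.09). The point at 98% of that stretch is not the path's end: its energy stands 11.9 kcal/mol above the minimum at the product end of the path. For the step as drawn, the calculation gives a -45.6 kcal/mol reaction energy in electronic energy between the minima at the two ends of the path at B3LYP-D3(BJ)/def2-SVP in the gas phase.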